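At the transition state of the reaction on our board, which of the new bonds stands longer? Let us draw it out: `Cc1onc(-c2ccccc2)c1C(=O)Nc1ccc([C:4]#[CH:2])cc1.COc1ccc([N:6]=[N+:1]=[N-:3])cc1>>COc1ccc(-[n:6]2[c:4](-c3ccc(NC(=O)c4c(-c5ccccc5)noc4C)cc3)[cH:2][n:3][n:1]2)cc1`. Read left to right, the step is a cycloaddition of an azide to a terminal alkyne that gives the 1,5-triazole.

Take the substrate. The alkyne carbon C2 is terminal and carries a hydrogen. C4 carries an aryl ring, and at the para position of that ring sits the nitrogen of a secondary amide, whose carbonyl joins an isoxazole bearing a methyl and a phenyl group. Now the anisyl azide. N6 bears the methoxyphenyl ring, N1 is the central nitrogen with the formal plus charge, and N3 is the terminal nitrogen with the formal minus charge.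

Comparing the two sides of the arrow, C2-N3 forms and C4-N6 forms. In the product C2 keeps its hydrogen, C4 holds the amide-bearing aryl ring and N6 holds the anisyl ring, so the two aryl groups stand on neighbouring ring atoms. Look at what each new bond joins. C4-N6 links the two atoms that carry aryl groups, while C2-N3 links the hydrogen-bearing carbon to a nitrogen with no substituent at all. Does that difference show at the saddle point? The origin of energies and coordinates is OrbMol v2 (a neural network potential). The potential was built to copy ωB97M-V with def2-TZVPD. A small network taught on like steps at the potential's target DFT level corrected geometries and energies alike.

It comes down to the distances. C4-N6 in the transition state, 2.18 Å, is longer than C2-N3, 2.08 Å. For scale, we set beside them C2-N3 at 1.36 Å in the path's last minimum and C4-N6 at 1.36 Å at the product end of the path.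

Before we go on to bond orders, GFN2-xTB gave both the charges and the Wiberg bond orders. How much bonding do the two new contacts carry in that same picture? We read a C2-N3 bond order of 0.32 at the saddle and a C4-N6 bond order of 0.21. And what of the alkyne and the azide chain, whose orders go down? Between the alkyne carbons we find a C2-C4 bond order of 2.52. Along the azide the structure has an N6-N1 bond order of 1.45 and an N1-N3 bond order of 2.05.

Now the energy: how high is this saddle point? The scale is gas-phase electronic energy, from the two partners' complex. For this step the computation returns a barrier that comes to 26.2 kcal/mol. And where does the step come out? It closes with a reaction energy of -59.2 kcal/mol between the two end minima. The start is one located arrangement of the partners, in one conformer, which need not be the lowest.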